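The question is which bonds change, and between which atoms, in the step `COC(=O)[C@]1(OC(C)=O)C[C@@H:2]2[CH:8]=[CH:5][C@H:6]1[C:3](=O)[O:1]2>>O=[C:3]=[O:1].COC(=O)[C@]1(OC(C)=O)C[CH:2]=[CH:8][CH:5]=[CH:6]1`, and what barrier the calculation gives it.

As drawn, from left to right, this step is a retro-Diels-Alder loss of carbon dioxide from the bicyclic adduct of a 2-pyrone and an alkene.

C6 bears one hydrogen and is bonded to the carbonyl carbon C3, to the alkene carbon C5 and to an unlabelled ring carbon that carries both a methyl ester group and an acetoxy group. C2 also bears one hydrogen, and its neighbours are the ring oxygen O1, the alkene carbon C8 and a methylene carbon. That methylene carbon is bonded to the unlabelled carbon with the two groups. C3 carries a carbonyl oxygen besides its bond to O1. C2 and C6 are the bridgeheads of the bicycle, and three two-atom bridges link them: O1 with C3, C8 with C5, and the methylene carbon with the carbon bearing the two groups.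

Two bonds break, C6-C3 and C2-O1. C3 and O1 make up the carbon dioxide, with its carbonyl oxygen as the second oxygen, and O1-C3 rises to a double bond. In the six-membered ring that is left, C6-C5 rises to a double bond and C8-C2 rises to a double bond, while C5-C8 drops to a single bond. The other product, `COC(=O)[C@@]1(OC(C)=O)[CH:6]=[CH:5][CH:8]=[CH:2]C1`, is a cyclohexadiene whose two double bonds are linked through C5-C8.

The zero of every barrier is the reactant at its lowest located minimum; every barrier here is an electronic energy at B3LYP-D3(BJ)/def2-SVP; the geometries are those optimised in the gas phase, and a solvent model enters by single-point energies on them.

For this step the calculation gives a barrier of 28.4 kcal/mol in a conductor-like polarizable continuum model of acetonitrile and of 28.8 kcal/mol in the SMD (solvation model based on density) continuum model of acetonitrile: a change of +0.4 kcal/mol.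

With 400 steps of this class counted, the median shift of the barrier is +0.3 kcal/mol; eight of ten lie between +0.1 kcal/mol and +0.4 kcal/mol; this step belongs to those counted and lies at the upper edge of that span.

As for a further step of this class, the barrier in the conductor-like model of acetonitrile plus 0.3 kcal/mol serves as the estimate of the one in the SMD model of acetonitrile; the margin on that is 0.2 kcal/mol, the span's greatest distance from the median; the margin takes up the spread of the shift: how near a continuum model comes to a real solvent is another matter; more than half of the median shift is margin here (0.2 kcal/mol of 0.3 kcal/mol): the direction carries to a further step, the size much less so.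

For the step at hand, 28.4 kcal/mol plus 0.3 kcal/mol gives 28.7 kcal/mol; computed in the SMD model of acetonitrile, the barrier is 28.8 kcal/mol, and that leaves 0.1 kcal/mol, inside the margin; without the 0.3 kcal/mol of the rule the gap is 0.4 kcal/mol.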